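How much does the barrier of this step depend on the kind of calculation, and what do I allow for on a next step of its sort? Start with the drawing: `COC(=O)[C@@]1(Cl)C[C@@H:3]2[CH:1]=[CH:5][C@H:2]1[C:9](=O)[O:4]2>>O=[C:9]=[O:4].COC(=O)[C@@]1(Cl)C[CH:3]=[CH:1][CH:5]=[CH:2]1`. C2 bears one hydrogen and is bonded to the ring carbon that carries both the chlorine and the methyl ester group. C3 also bears one hydrogen, holds the ring oxygen O4, and is bonded to a methylene carbon, which joins it to that same substituted carbon. C9, bonded to C2 and O4, is a carbonyl carbon. The step drawn here, read from left to right, is a retro-Diels-Alder loss of carbon dioxide from the bicyclic adduct of a 2-pyrone and an alkene. In the reactant, three bridges of two atoms each link C2 and C3: the alkene carbons C5 and C1, the lactone unit C9 and O4, and the methylene with the substituted carbon. Two bonds break, C2-C9 and C3-O4, and O4-C9 rises to a double bond. The lactone unit leaves as carbon dioxide. In the six-membered carbon ring of the other product, C5-C1 drops to a single bond, while C2-C5 and C1-C3 each rise to a double bond, and these two new double bonds form a conjugated diene. On geometries from B3LYP-D3(BJ)/def2-SVP throughout: electronic energies in the gas phase, with barriers from the reactant at its lowest located minimum. From B3LYP/def2-SVP to B3LYP-D3(BJ)/def2-SVP this step's barrier goes from 30.9 kcal/mol to 30.3 kcal/mol: by -0.6 kcal/mol. In its class, 244 steps computed alike, the same change comes to -0.3 kcal/mol in the median and to between -0.7 kcal/mol and +0.2 kcal/mol in eight of ten: this step lies inside that span. In the median the class hardly moves, by -0.3 kcal/mol: what matters is the allowance; the barrier at B3LYP-D3(BJ)/def2-SVP of a next step computed alike is estimated by its barrier at B3LYP/def2-SVP with the class's median added, give or take 0.5 kcal/mol: the sum lay that near in eight of ten or more of the steps counted. If nothing is added, this step's barrier at B3LYP/def2-SVP is 0.6 kcal/mol off the one at B3LYP-D3(BJ)/def2-SVP; once the median is added the distance is 0.3 kcal/mol (the sum: 30.6 kcal/mol): within the allowance. This step is not among the 244 steps counted. B3LYP-D3(BJ)/def2-SVP puts this step's barrier too low: on the same geometries ωB97M-V/def2-TZVP gives 37.4 kcal/mol.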